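Two bonds have to be made here and one broken: look at `C1CO[B:9]([CH2:4][C:3]#[CH:1])O1.c1csc([CH:2]=[O:6])c1>>c1csc([C@@H:2]([CH:1]=[C:3]=[CH2:4])[O:6][B:9]2OCCO2)c1` and you find that C1-C2 and B9-O6 form and C4-B9 breaks. The step drawn here, read from left to right, is a propargylboration of an aldehyde, in which the far end of the triple bond takes the carbonyl carbon over a ring of six.

What do you see on the left? B9 sits in a five-membered ring with two oxygens and two carbons, and that ring comes through the step untouched. Outside the ring, B9 carries the methylene carbon C4, and C4 is joined to C3, which has a triple bond to C1, the end of the chain. In the other molecule, C2 is the aldehyde carbon on the thiophene ring and O6 is its oxygen.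

Now the right-hand side. C3-C4 rises to a double bond and O6-C2 drops to a single bond. C1-C3 is drawn triple on the left and double on the right. Trace the loop yourself: B9, C4, C3, C1, C2, O6 and back to B9.

So how high is the saddle point between these two ends? And is "the barrier" one number, or does it depend on how you compute it? We need a convention before we can answer: unless the sentence names something else, read every energy as electronic energy at ωB97M-V/def2-TZVP on geometries from B3LYP-D3(BJ)/def2-SVP in the gas phase and every barrier as measured from the separated molecules.

On that footing, the calculation finds a barrier of 12.7 kcal/mol above the separated molecules, in electronic energy at ωB97M-V/def2-TZVP//B3LYP-D3(BJ)/def2-SVP in the gas phase.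

Can you swap the level and keep the structures? You can, and one set of structures, the saddle point and the minima on both sides as optimised at B3LYP-D3(BJ)/def2-SVP, gives a barrier in electronic energy above the separated molecules in the gas phase of 5.8 kcal/mol at B3LYP-D3(BJ)/def2-SVP, 15.7 kcal/mol at B3LYP/6-31G(d), 10.8 kcal/mol at M06-2X/def2-TZVP, 2.9 kcal/mol at PBE0-D3(BJ)/def2-SVP and 12.7 kcal/mol at ωB97M-V/def2-TZVP.

How does each level stand against the one that produced the geometries? Start with the unadorned functional and its small basis: going from B3LYP-D3(BJ)/def2-SVP to B3LYP/6-31G(d)//B3LYP-D3(BJ)/def2-SVP, in electronic energy in the gas phase, raises the barrier, counted from the separated molecules, by 9.9 kcal/mol. Next, going from B3LYP-D3(BJ)/def2-SVP to M06-2X/def2-TZVP//B3LYP-D3(BJ)/def2-SVP, in electronic energy in the gas phase, raises the barrier, counted from the separated molecules, by 5.0 kcal/mol. And for the remaining comparison, going from B3LYP-D3(BJ)/def2-SVP to PBE0-D3(BJ)/def2-SVP//B3LYP-D3(BJ)/def2-SVP, in electronic energy in the gas phase, lowers the barrier, counted from the separated molecules, by 2.9 kcal/mol.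

Where does the step lead, then? It ends at `[CH2:4]=[C:3]=[CH:1][C@@H:2]([O:6][B:9]1OCCO1)c1cccs1`, with boron now on O6 and the former aldehyde carbon C2 joined to C1.

The path shows a reaction energy of -28.9 kcal/mol between the minima at the two ends of the path, in electronic energy at B3LYP-D3(BJ)/def2-SVP in the gas phase.

The calculation adds a reaction energy of -28.3 kcal/mol between the minima at the two ends of the path, in electronic energy at ωB97M-V/def2-TZVP//B3LYP-D3(BJ)/def2-SVP in the gas phase.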